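The reaction as drawn is `c1(c([C:9]#[CH:3])cccc1-c1csc(CN2CCN(CC2)C)c1)Cc1ccc2c(C=CC2)c1C.c1([N:2]=[N+:7]=[N-:1])ccc(cc1)OC>>c1cc(ccc1OC)-[n:2]1[cH:3][c:9](-c2c(Cc3ccc4c(C=CC4)c3C)c(-c3csc(c3)CN3CCN(C)CC3)ccc2)[n:1][n:7]1`. On the substrate, the terminal carbon C3 carries one hydrogen, and C9 is bonded to a benzene ring. The ring carbon next to that attachment holds a methylene linker to a fused bicyclic unit with a methyl group, and the carbon beyond it holds a thiophene ring, which bears a methylpiperazine through a second methylene. On the anisyl azide, N2 is bonded to a benzene ring with a methoxy group para to it, N7 is the central nitrogen and N1 the terminal one. In kind, the step is a cycloaddition of an azide to a terminal alkyne that gives the 1,4-triazole.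

Two bonds form, C3-N2 and C9-N1. In the product, the ring holds N2, C3, C9, N1 and N7, with the anisyl group on N2, the hydrogen on C3 and the substituted benzene ring on C9. The drawing leaves several matters open. What separates the reacting atoms at the saddle point, and which of the two new bonds is the longer there? Which partner gives electrons? How large is the barrier? The source of the geometries and energies is a neural network potential named OrbMol v2. The potential imitates ωB97M-V with def2-TZVPD. Geometries and energies both carry a correction from a small network trained on similar steps at the potential's target DFT level.

Between the two reacting pairs, C9-N1 in the transition structure, 2.15 Å, is longer than C3-N2, 2.10 Å. For scale, the two new bonds show C3-N2 at 1.35 Å at the end of the path and a C9-N1 distance of 1.36 Å at the end of the path.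

Bond orders put the question of bonding in another form, and here GFN2-xTB gave the Wiberg bond orders and the charges. How much bonding links the two partners in this structure? The calculation places a bond order of 0.27 for C3-N2 in the transition structure beside a bond order of 0.26 for C9-N1. And what of the bonds within each partner? The alkyne unit stands at a bond order of 2.52 for C3-C9. The azide chain carries a bond order of 1.43 for N2-N7 and a bond order of 2.09 for N7-N1.

Which partner gives electrons, and which receives them? In the calculation, the substrate has given up electron density at the saddle point, and the anisyl azide has taken up electron density at the transition state.

The energies remain. For these, numbers mean gas-phase electronic energy, measured from the partners' complex. How high does the transition state stand? The computed climb comes out as a 26.4 kcal/mol barrier. And what of the product side? There this step carries a -62.1 kcal/mol reaction energy, between the minima at either end. Only one starting conformer and arrangement of the partners was followed.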